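The question is how high the barrier of this step lies, how long the two changing bonds are at the transition state, and where that transition state stands on the path: `CS[C:6]([O:2][CH2:9][C:8](c1ccccc1)=[CH2:7])=[S:3]>>CS[C:6](=[O:2])[S:3][CH2:7][C:8](c1ccccc1)=[CH2:9]`.

The forecaster could see the structures, the bonds that change, the level, the medium and what was asked, and it could see no number of the calculation. What those structures offer can be read off directly. As drawn, from left to right, this step is a concerted [3,3] rearrangement of an O-allylic thiono compound to the S-allylic thiolo compound. In the reactant `[CH2:7]=[C:8]([CH2:9][O:2][C:6](=[S:3])SC)c1ccccc1`, C6 carries the methylthio group, the doubly bonded S3 and O2. O2 is joined to C9, C9 to C8, and C8 bears the phenyl group and the double bond to C7. In the product `[CH2:9]=[C:8]([CH2:7][S:3][C:6](=[O:2])SC)c1ccccc1`, S3-C7 forms and O2-C9 breaks. C6-O2 rises to a double bond and S3-C6 drops to a single bond. C9-C8 rises to a double bond and C8-C7 drops to a single bond. S3, C6, O2, C9, C8 and C7 make up the ring of six atoms at the transition state, and the shape of that ring is a boat.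

The forecaster reasoned that S3 would be the nucleophilic end of the ring. It reasoned that C9 would be the electrophilic end, bearing the leaving oxygen. The forecaster expected O2-C9 to be stretched beyond its normal length at the transition state. The forecaster reasoned that the methylthio group would make S3 a softer nucleophile, and that this should favour a long forming bond to C7. The forecaster expected that bond to be still far from its final value. The exchange of a thiocarbonyl for a carbonyl was expected to keep the transition state from being late. The forecaster concluded that the transition state would be central. The boat arrangement should eclipse the thiocarbonyl and the alkene and should bring unfavourable contacts. The phenyl group on C8 should lower the barrier relative to an unsubstituted allyl group. The forecaster judged the barrier of the boat from these two points.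

The calculation locates a saddle point with a single imaginary frequency of 421i cm-1, and the path has a single stage. Take the breaking bond, which starts from an O2-C9 distance of 1.44 Å at the reactant end of the path. The saddle point has an O2-C9 distance of 1.89 Å at the transition state. The forecast of 2.10 Å for O2-C9 is 0.21 Å longer than the calculated value.

The forming bond ends the path with an S3-C7 distance of 1.84 Å at the product end of the path. Back at the saddle point, the optimised structure has an S3-C7 distance of 2.57 Å at the transition state. The forecast of 2.55 Å for S3-C7 is 0.02 Å shorter than the calculated value and counts as a hit.

How far have the bonds come at that point? By bond order is meant the Wiberg bond order in the IAO basis, by charge the IAO charge, at B3LYP-D3(BJ)/def2-SVP. The two bonds named above carry an S3-C7 bond order of 0.30 at the transition state and an O2-C9 bond order of 0.43. Around C6 the computed values are a C6-O2 bond order of 1.42 and an S3-C6 bond order of 1.37. Along the carbon chain they are a C9-C8 bond order of 1.30 and a C8-C7 bond order of 1.50. At the oxygen end of the ring the calculation has O2 with a charge of -0.30 e at the reactant end of the path, against O2 with a charge of -0.38 e at the transition state. At the other end it has C7 with a charge of -0.28 e at the reactant end of the path, against C7 with a charge of -0.19 e at the transition state. In terms of progress, S3-C7 stands at 31% of its change in bond order, and O2-C9 stands at 52% of its change in bond order. The two forming and breaking bonds have made 42% of their change in bond order on average. At the transition state, O2-C9 is further along than S3-C7. Of the stretching of the two forming and breaking bonds in the imaginary mode, O2-C9 makes up 77%. The blind forecast that the transition state would be central holds: the transition state is central.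

The energies remain. The level is ωB97M-V/def2-TZVP//B3LYP-D3(BJ)/def2-SVP in the gas phase and the energies are given in electronic energy, unless something else is named; a barrier is counted from the minimum at the reactant end of the path. The step as a whole comes to a reaction energy of -12.2 kcal/mol in electronic energy between the minima at the two ends of the path at ωB97M-V/def2-TZVP//B3LYP-D3(BJ)/def2-SVP in the gas phase. Continuum media come next. Going from the gas phase to the SMD (solvation model based on density) continuum model of acetonitrile at B3LYP-D3(BJ)/def2-SVP, in electronic energy, lowers the barrier, counted from the reactant at its lowest located minimum, by 1.4 kcal/mol. Going from the gas phase to the SMD (solvation model based on density) continuum model of toluene at B3LYP-D3(BJ)/def2-SVP, in electronic energy, moves the barrier, counted from the reactant at its lowest located minimum, by 0.6 kcal/mol, which counts as about the same. The barrier itself comes last. The barrier in electronic energy above the minimum at the reactant end of the path in the gas phase, always with the saddle point and the minima on both sides as optimised at B3LYP-D3(BJ)/def2-SVP, comes to 24.5 kcal/mol at B3LYP-D3(BJ)/def2-SVP, 26.6 kcal/mol at B3LYP/6-31G(d), 23.2 kcal/mol at B3LYP-D3(BJ)/def2-TZVP, 31.4 kcal/mol at M06-2X/6-31G(d) and 29.8 kcal/mol at ωB97M-V/def2-TZVP. The blind forecast of 30.0 kcal/mol for the barrier in electronic energy above the minimum at the reactant end of the path at ωB97M-V/def2-TZVP//B3LYP-D3(BJ)/def2-SVP in the gas phase lies 0.2 kcal/mol over the calculated value and counts as a hit.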